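Let us start by simply reading the molecule, `CC(C)Oc1cc2[c:1]([C:2](=[O:4])[O-:7])[n:10][o:9][c:6]2cc1F`. The carboxylate carbon C2 sits on C1, and its two oxygens are O4 and O7, with the negative charge drawn on O7. C1 is bonded to N10, N10 to O9, and O9 to C6. The molecule has a five-membered ring fused to a benzene ring. What else is on the benzene ring? An isopropoxy group and a fluorine, on neighbouring carbons.

Now the step as drawn: `CC(C)Oc1cc2[c:1]([C:2](=[O:4])[O-:7])[n:10][o:9][c:6]2cc1F>>CC(C)Oc1cc([C:1]#[N:10])[c:6]([O-:9])cc1F.[C:2](=[O:4])=[O:7]`. As drawn, from left to right, this step is a Kemp decarboxylation, in which a 1,2-benzisoxazole-3-carboxylate loses carbon dioxide as the N-O bond breaks, drawn as one step.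

Which bonds are involved? Two bonds break, C2-C1 and N10-O9. C1-N10 becomes the triple bond of the cyano group, and O7-C2 rises to a double bond of carbon dioxide, while C2-O4 stays double. The negative charge is now drawn on O9, and the isopropoxy group and the fluorine stay where they were. So what does it cost to cross the saddle point? And when someone asks you for the barrier, which number do you give?

We need a reference setting to begin with. The setting, unless another is named: electronic energy, ωB97M-V/def2-TZVP//B3LYP-D3(BJ)/ma-def2-SVP (with p functions on hydrogen), a conductor-like polarizable continuum model of acetonitrile, with a barrier measured from the reactant at its lowest located minimum; the geometries were optimised in that medium too.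

Start with the bare electronic energy, where the calculation gives a 29.1 kcal/mol barrier above the reactant at its lowest located minimum, in electronic energy at ωB97M-V/def2-TZVP//B3LYP-D3(BJ)/ma-def2-SVP (with p functions on hydrogen) in a conductor-like polarizable continuum model of acetonitrile. With zero-point energy included, you have a 26.2 kcal/mol barrier above the reactant at its lowest located minimum, in electronic energy with zero-point energy at ωB97M-V/def2-TZVP//B3LYP-D3(BJ)/ma-def2-SVP (with p functions on hydrogen) in a conductor-like polarizable continuum model of acetonitrile.

What is the enthalpy of activation? It is the heat content of the saddle point minus that of the reactant, at constant pressure, with vibrational and thermal energy counted in. For this step, the enthalpy route arrives at a 26.7 kcal/mol barrier above the reactant at its lowest located minimum, in enthalpy at ωB97M-V/def2-TZVP//B3LYP-D3(BJ)/ma-def2-SVP (with p functions on hydrogen) in a conductor-like polarizable continuum model of acetonitrile.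

And free energy? The harmonic treatment comes to a 26.0 kcal/mol barrier above the reactant at its lowest located minimum, in free energy (harmonic, 1 atm) at ωB97M-V/def2-TZVP//B3LYP-D3(BJ)/ma-def2-SVP (with p functions on hydrogen) in a conductor-like polarizable continuum model of acetonitrile. Treat the low modes after Grimme and you have a 26.0 kcal/mol barrier above the reactant at its lowest located minimum, in free energy (low modes after Grimme, 1 atm) at ωB97M-V/def2-TZVP//B3LYP-D3(BJ)/ma-def2-SVP (with p functions on hydrogen) in a conductor-like polarizable continuum model of acetonitrile. Now change the standard state. The harmonic treatment then stands at a 26.0 kcal/mol barrier above the reactant at its lowest located minimum, in free energy (harmonic, 1 M) at ωB97M-V/def2-TZVP//B3LYP-D3(BJ)/ma-def2-SVP (with p functions on hydrogen) in a conductor-like polarizable continuum model of acetonitrile, and the Grimme treatment stands at a 26.0 kcal/mol barrier above the reactant at its lowest located minimum, in free energy (low modes after Grimme, 1 M) at ωB97M-V/def2-TZVP//B3LYP-D3(BJ)/ma-def2-SVP (with p functions on hydrogen) in a conductor-like polarizable continuum model of acetonitrile.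

Next, keep the structures fixed and change the functional and the basis set. On the geometries optimised at B3LYP-D3(BJ)/ma-def2-SVP (with p functions on hydrogen), the saddle point's and those of the minima on both sides, the barrier in electronic energy above the reactant at its lowest located minimum in a conductor-like polarizable continuum model of acetonitrile comes to 21.4 kcal/mol at B3LYP-D3(BJ)/ma-def2-SVP (with p functions on hydrogen), 30.3 kcal/mol at M06-2X/def2-TZVP, 25.8 kcal/mol at PBE0-D3(BJ)/def2-TZVP and 29.1 kcal/mol at ωB97M-V/def2-TZVP.

What about the surrounding medium? Going from the gas phase to a conductor-like polarizable continuum model of dichloromethane at B3LYP-D3(BJ)/ma-def2-SVP (with p functions on hydrogen), both on the geometries optimised in a conductor-like polarizable continuum model of acetonitrile, in electronic energy, raises the barrier, counted from the reactant at its lowest located minimum, by 10.4 kcal/mol. Next, going from the gas phase to a conductor-like polarizable continuum model of acetonitrile at B3LYP-D3(BJ)/ma-def2-SVP (with p functions on hydrogen), both on the geometries optimised in a conductor-like polarizable continuum model of acetonitrile, in electronic energy, raises the barrier, counted from the reactant at its lowest located minimum, by 11.6 kcal/mol. Finally, going from the gas phase to a conductor-like polarizable continuum model of water at B3LYP-D3(BJ)/ma-def2-SVP (with p functions on hydrogen), both on the geometries optimised in a conductor-like polarizable continuum model of acetonitrile, in electronic energy, raises the barrier, counted from the reactant at its lowest located minimum, by 11.8 kcal/mol.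

And where does the step lead? It has a -26.4 kcal/mol reaction energy between the minima at the two ends of the path, in electronic energy at ωB97M-V/def2-TZVP//B3LYP-D3(BJ)/ma-def2-SVP (with p functions on hydrogen) in a conductor-like polarizable continuum model of acetonitrile. It also has a -24.7 kcal/mol reaction energy between the minima at the two ends of the path, in electronic energy at B3LYP-D3(BJ)/ma-def2-SVP (with p functions on hydrogen) in a conductor-like polarizable continuum model of acetonitrile.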